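`CC(=O)N(C)c1ccc[c:1]([N:4]=[N+:8]=[N-:5])[n:6]1`

Let us start with what sits where on the board. We have a six-membered ring holding the nitrogen N6. The azide chain stands on C1, right beside N6. On the other side of N6, a ring carbon carries an amide group whose nitrogen also bears a methyl group and an acetyl group. We write the step as `CC(=O)N(C)c1ccc[c:1]([N:4]=[N+:8]=[N-:5])[n:6]1>>CC(=O)N(C)c1ccc[c:1]2[n:4][n:8][n:5][n:6]12`. The step drawn here, read from left to right, is an azide-tetrazole ring closure. N6-N5 is the new bond, and it closes a ring through C1.

What should this cost? From the structures one would expect the price of the climb to lie in bending the azide chain and disturbing the ring. The forecaster reasoned that the new bond and new ring would be paid for by the lost azide character and by the fused ring system. The forecaster judged that the amide group would sit close to N5 in the product and add slightly to the barrier. It also reasoned that the amide nitrogen would push electron density toward N6 and mildly help closure. The forecaster assumed that these two effects would nearly cancel. It concluded that the closure would run downhill.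

Before any energy, we fix our terms: unless something else is named, an energy here is an electronic energy at ωB97M-V/def2-TZVP on geometries from B3LYP-D3(BJ)/def2-SVP in the gas phase, and a barrier is counted from the reactant at its lowest located minimum. The calculation gives a 21.3 kcal/mol barrier in electronic energy above the reactant at its lowest located minimum at ωB97M-V/def2-TZVP//B3LYP-D3(BJ)/def2-SVP in the gas phase. The blind forecast of 24.0 kcal/mol for the barrier in electronic energy above the reactant at its lowest located minimum at ωB97M-V/def2-TZVP//B3LYP-D3(BJ)/def2-SVP in the gas phase lies 2.7 kcal/mol over the calculated value.

Now we go through the kinds of energy at the same saddle point. Zero-point energy comes in, and we write a 20.8 kcal/mol barrier in electronic energy with zero-point energy above the reactant at its lowest located minimum at ωB97M-V/def2-TZVP//B3LYP-D3(BJ)/def2-SVP in the gas phase. Going from electronic energy to electronic energy with zero-point energy at B3LYP-D3(BJ)/def2-SVP in the gas phase moves the barrier, counted from the reactant at its lowest located minimum, by 0.5 kcal/mol, which counts as about the same.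

The enthalpy of activation is the enthalpy difference between saddle point and reactant: electronic energy plus zero-point and thermal energy, with the pressure-volume term added. Here we have a 20.1 kcal/mol barrier in enthalpy above the reactant at its lowest located minimum at ωB97M-V/def2-TZVP//B3LYP-D3(BJ)/def2-SVP in the gas phase. Going from electronic energy to enthalpy at B3LYP-D3(BJ)/def2-SVP in the gas phase lowers the barrier, counted from the reactant at its lowest located minimum, by 1.2 kcal/mol.

Free energy is next on the board, as a 22.4 kcal/mol barrier in free energy (harmonic, 1 atm) above the reactant at its lowest located minimum at ωB97M-V/def2-TZVP//B3LYP-D3(BJ)/def2-SVP in the gas phase. Treating the low modes after Grimme, we write a 21.8 kcal/mol barrier in free energy (low modes after Grimme, 1 atm) above the reactant at its lowest located minimum at ωB97M-V/def2-TZVP//B3LYP-D3(BJ)/def2-SVP in the gas phase. Going from electronic energy to free energy (low modes after Grimme, 1 atm) at B3LYP-D3(BJ)/def2-SVP in the gas phase moves the barrier, counted from the reactant at its lowest located minimum, by 0.4 kcal/mol, which counts as about the same. For the other standard state we have a 22.4 kcal/mol barrier in free energy (harmonic, 1 M) above the reactant at its lowest located minimum at ωB97M-V/def2-TZVP//B3LYP-D3(BJ)/def2-SVP in the gas phase and a 21.8 kcal/mol barrier in free energy (low modes after Grimme, 1 M) above the reactant at its lowest located minimum at ωB97M-V/def2-TZVP//B3LYP-D3(BJ)/def2-SVP in the gas phase.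

Where does the count start? The minimum at the reactant end of the path is a starting point of its own, and from there we read a 21.3 kcal/mol barrier in electronic energy above the minimum at the reactant end of the path at ωB97M-V/def2-TZVP//B3LYP-D3(BJ)/def2-SVP in the gas phase.

Now, where does the step lead? We get a 0.2 kcal/mol reaction energy in electronic energy between the minima at the two ends of the path at ωB97M-V/def2-TZVP//B3LYP-D3(BJ)/def2-SVP in the gas phase. We also have a 6.8 kcal/mol reaction energy in electronic energy between the minima at the two ends of the path at B3LYP-D3(BJ)/def2-SVP in the gas phase. We finish with a -0.6 kcal/mol reaction energy in electronic energy between the separate, relaxed molecules of the two sides at ωB97M-V/def2-TZVP//B3LYP-D3(BJ)/def2-SVP in the gas phase. The blind forecast of -3.0 kcal/mol for the reaction energy in electronic energy between the separate, relaxed molecules of the two sides at ωB97M-V/def2-TZVP//B3LYP-D3(BJ)/def2-SVP in the gas phase lies 2.4 kcal/mol under the calculated value.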